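The problem as it is set concerns a single fragmentation step, `C#[C:5][CH:1](C)[CH2:6][C:7](=O)C(=C)C>>C[CH:1]=[CH2:6].C#[C:5][C:7](=O)C(=C)C`. How high is the barrier, and where does the transition state stand between the two sides? Barriers are counted from the reactant as the data set optimised it on its own; unless something else is named they are given in electronic energy, in the gas phase, at B3LYP-D3/TZVP. The saddle point and the energies, at B3LYP-D3/TZVP, come from the RGD1 data set, which assigned the saddle point to this reaction with a trained classifier and reports no path followed from it at a DFT level; ours, on the data set's geometries, are the bond orders and charges, at B3LYP-D3(BJ)/def2-SVP.

The solution begins with the drawn structures. In the reactant `C#[C:5][CH:1](C)[CH2:6][C:7](=O)C(=C)C`, C1 carries a methyl group, the alkynyl carbon C5 and the methylene carbon C6. C6 in turn is bonded to the carbonyl carbon C7, which carries an isopropenyl group on its other side. The products are `[CH2:6]=[CH:1]C` and `C#[C:5][C:7](=O)C(=C)C`. Setting the two sides next to each other shows which bonds are involved: C1-C5 breaks, C6-C7 breaks, C7-C5 forms, and C1-C6 rises to a double bond. The four reacting atoms C5, C1, C6 and C7 make up a ring of four atoms at the saddle point.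

What would one expect from the structures alone? The forecaster reasoned that a migrating carbon, having to bridge two carbon atoms in a four-centre arrangement, should be poorly placed for bonding to both. It therefore expected the barrier to lie above what a six-centre hydrogen transfer would need. The forecaster thought that the alkynyl carbon could carry some negative charge, so that the barrier should be somewhat eased compared with an alkyl migrating group. It reasoned that the carbonyl carbon should accept the incoming carbon readily, and that the isopropenyl group and the methyl group would help a little. The forecaster pictured both breaking bonds as strongly stretched, since it expected the fragments to look partly like the products at the saddle point.

The question of height comes next. The calculation gives a barrier in electronic energy at B3LYP-D3/TZVP in the gas phase (above the reactant as the data set optimised it on its own) that comes to 85.7 kcal/mol. On the barrier: the blind forecast of 65.0 kcal/mol for the barrier in electronic energy at B3LYP-D3/TZVP in the gas phase (above the reactant as the data set optimised it on its own) lies 20.7 kcal/mol under the calculated value. For the balance of the two sides the calculation gives a reaction energy of 24.9 kcal/mol in electronic energy at B3LYP-D3/TZVP in the gas phase (between the molecules of the two sides, each as the data set optimised it on its own). The back reaction, in which the two products recombine, has a reverse barrier in electronic energy at B3LYP-D3/TZVP in the gas phase (above the separate products, each as the data set optimised it on its own) that comes to 60.8 kcal/mol.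

The geometry of the four-membered ring is the second question. The calculated saddle point has C7-C5 at 1.65 Å and C1-C5 at 1.95 Å and C6-C7 at 1.75 Å at the transition state. On the bond from C1 to the alkynyl carbon: the forecast of 2.15 Å for C1-C5 is 0.20 Å longer than the calculated value. On the bond from the methylene carbon to the carbonyl carbon: the forecast of 2.10 Å for C6-C7 is 0.35 Å longer than the calculated value. The two breaking bonds differ from each other, in that C1-C5 at the transition state, 1.95 Å, is longer than C6-C7, 1.75 Å.

How far each bond has changed is a matter of bond orders, and the convention has to be named: bond orders are Wiberg bond orders in the IAO basis and charges are IAO charges, at B3LYP-D3(BJ)/def2-SVP on the data set's geometries. The calculation gives a bond order of 0.73 for C7-C5 at the transition state, a bond order of 0.41 for C1-C5 and a bond order of 0.66 for C6-C7. The bond that becomes the alkene of the propene shows a bond order of 1.16 for C1-C6. Expressed as shares of the change between reactant and product, C7-C5 has made 70% of its change in bond order, and C1-C5 has made 61% of its change in bond order. For the remaining bond, C6-C7 has made 32% of its change in bond order. Within the one picture at the saddle point, at the transition state, C6-C7 is less advanced than C7-C5, and at the transition state, C1-C5 is further along than C6-C7. The charges the calculation gives on the carbon-carbon bond next to the carbonyl group are -0.33 e on C6 at the transition state and 0.33 e on C7. For the alkynyl carbon and the methyl-bearing carbon the calculation gives -0.10 e on C5 and 0.03 e on C1.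

The position of the transition state is the last question: on average the three forming and breaking bonds stand at 54% of their change in bond order, and the transition state is central.

In short: a barrier of 85.7 kcal/mol in electronic energy at B3LYP-D3/TZVP in the gas phase (above the reactant as the data set optimised it on its own); a central transition state.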